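`FC(F)c1cc[c:2]([N+:1]#[C-:8])cc1`

A: The ring carbon C2 carries the nitrogen N1, and N1 carries the terminal carbon C8, with a formal plus on N1 and a formal minus on C8. The difluoromethyl group sits para to C2. The drawing is `FC(F)c1cc[c:2]([N+:1]#[C-:8])cc1>>FC(F)c1cc[c:2]([C:8]#[N:1])cc1`.

B: Which bonds change?

A: C2-C8 forms and C2-N1 breaks. The step drawn here, read from left to right, is a rearrangement of an isocyanide to a nitrile.

B: What would one expect from the structures alone?

A: The forecaster reasoned that the carbon-nitrogen bond at C2 must largely break before the new carbon-carbon bond forms. It thought the remote difluoromethyl group should change the barrier only slightly.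

B: And the energy of the whole change?

A: The forecaster argued that going from a formally charged isocyanide to a neutral nitrile with a proper triple bond should run strongly downhill. It expected the para group to do little to that difference.

B: How do we count?

A: Barriers are counted from the reactant at its lowest located minimum; unless something else is named they are given in electronic energy, in the gas phase, at ωB97M-V/def2-TZVP//B3LYP-D3(BJ)/def2-SVP.

B: How high is the climb?

A: The calculation gives a barrier of 37.3 kcal/mol in electronic energy above the reactant at its lowest located minimum at ωB97M-V/def2-TZVP//B3LYP-D3(BJ)/def2-SVP in the gas phase. The blind forecast of 38.0 kcal/mol for the barrier in electronic energy above the reactant at its lowest located minimum at ωB97M-V/def2-TZVP//B3LYP-D3(BJ)/def2-SVP in the gas phase lies 0.7 kcal/mol over the calculated value and counts as a hit.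

B: What comes next?

A: The step now carries a barrier of 35.7 kcal/mol in electronic energy with zero-point energy above the reactant at its lowest located minimum at ωB97M-V/def2-TZVP//B3LYP-D3(BJ)/def2-SVP in the gas phase.

B: And then?

A: Here the step has a barrier of 35.5 kcal/mol in enthalpy above the reactant at its lowest located minimum at ωB97M-V/def2-TZVP//B3LYP-D3(BJ)/def2-SVP in the gas phase.

B: And beyond that?

A: The harmonic treatment yields a barrier of 35.9 kcal/mol in free energy (harmonic, 1 atm) above the reactant at its lowest located minimum at ωB97M-V/def2-TZVP//B3LYP-D3(BJ)/def2-SVP in the gas phase.

B: And the low modes?

A: Their treatment brings a barrier of 35.8 kcal/mol in free energy (low modes after Grimme, 1 atm) above the reactant at its lowest located minimum at ωB97M-V/def2-TZVP//B3LYP-D3(BJ)/def2-SVP in the gas phase.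

B: What is the standard state about?

A: A standard state is the reference at which each species is counted, and for dissolved species that reference is a fixed concentration. On that footing the harmonic treatment stands at a barrier of 35.9 kcal/mol in free energy (harmonic, 1 M) above the reactant at its lowest located minimum at ωB97M-V/def2-TZVP//B3LYP-D3(BJ)/def2-SVP in the gas phase. The low-mode treatment stands at a barrier of 35.8 kcal/mol in free energy (low modes after Grimme, 1 M) above the reactant at its lowest located minimum at ωB97M-V/def2-TZVP//B3LYP-D3(BJ)/def2-SVP in the gas phase.

B: And the same move at the geometry level itself?

A: Going from electronic energy to free energy (low modes after Grimme, 1 atm) at B3LYP-D3(BJ)/def2-SVP in the gas phase lowers the barrier, counted from the reactant at its lowest located minimum, by 1.5 kcal/mol.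

B: Is there another place to start the count?

A: The path has a starting point of its own. Its reactant end yields a barrier of 37.3 kcal/mol in electronic energy above the minimum at the reactant end of the path at ωB97M-V/def2-TZVP//B3LYP-D3(BJ)/def2-SVP in the gas phase.

B: Where does the step lead?

A: The path has a -19.5 kcal/mol reaction energy in electronic energy between the minima at the two ends of the path at ωB97M-V/def2-TZVP//B3LYP-D3(BJ)/def2-SVP in the gas phase. The two sides have a -19.5 kcal/mol reaction energy in electronic energy between the separate, relaxed molecules of the two sides at ωB97M-V/def2-TZVP//B3LYP-D3(BJ)/def2-SVP in the gas phase. The step has a -19.1 kcal/mol reaction energy in electronic energy between the minima at the two ends of the path at B3LYP-D3(BJ)/def2-SVP in the gas phase. The blind forecast of -23.0 kcal/mol for the reaction energy in electronic energy between the separate, relaxed molecules of the two sides at ωB97M-V/def2-TZVP//B3LYP-D3(BJ)/def2-SVP in the gas phase lies 3.5 kcal/mol under the calculated value.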